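Which bonds are made and broken in `CCC(=O)/[CH:4]=[CH:1]/[CH2:7][O:2][C:5]#[N:8]>>CCC(=O)[C@@H:4]([CH:1]=[CH2:7])[N:8]=[C:5]=[O:2]`, and where does the barrier of this step stand among the steps of its class?

N8-C4 has to be made and O2-C7 has to be broken. The step drawn here, read from left to right, is a [3,3]-sigmatropic rearrangement of an allylic cyanate or thiocyanate to an isocyanate or isothiocyanate.

The reactant, `CCC(=O)/[CH:4]=[CH:1]/[CH2:7][O:2][C:5]#[N:8]`, is an open chain with no ring. One end of it is an ethyl ketone whose carbonyl carbon is attached to C4. C4 carries one hydrogen and is joined by a trans double bond to C1, which also carries one hydrogen. C1 is bonded to the methylene carbon C7, and C7 bears O2. O2 links to C5, the carbon of a cyano group, and C5 is triply bonded to the terminal nitrogen N8. The reacting atoms therefore run along the chain as C4, C1, C7, O2, C5, N8, and the two ends of that run are the atoms to be joined.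

Four further bonds change their order as drawn. C5-O2 rises to a double bond, and C7-C1 rises to a double bond. N8-C5 goes from a triple to a double bond, and C1-C4 drops to a single bond. At the saddle point the reacting atoms form a ring of six atoms, and the ketone carbonyl group is s-cis to the reacting C1-C4 double bond.

The product, `[CH2:7]=[CH:1][C@@H:4]([N:8]=[C:5]=[O:2])C(=O)CC`, has a new isocyanate group bound through N8 to C4 and a new terminal vinyl group made of C1 and C7. C4 now bears N8, one hydrogen, the ketone carbonyl carbon and C1, and it is drawn as a stereocentre of one configuration.

On geometries from B3LYP-D3(BJ)/def2-SVP throughout: electronic energies in the gas phase, with barriers from the reactant at its lowest located minimum. -3.4 kcal/mol: by so much this step's barrier moves from B3LYP/def2-SVP, 17.5 kcal/mol, to B3LYP-D3(BJ)/def2-SVP, 14.1 kcal/mol. That move has a median of -1.8 kcal/mol in its class (165 steps computed alike) and runs from -2.7 kcal/mol to -0.8 kcal/mol in eight of ten: this step lies under the lower end of that span. Add the class's median to a barrier at B3LYP/def2-SVP: in eight of ten or more of these steps the sum lay within 1.0 kcal/mol of the barrier at B3LYP-D3(BJ)/def2-SVP; on a next step of the class allow for as much. Held against this step: the sum, 15.7 kcal/mol, lies 1.6 kcal/mol from the barrier at B3LYP-D3(BJ)/def2-SVP, 14.1 kcal/mol: outside the allowance.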